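`O=[S@@:2]1[CH2:4][CH:8]=[CH:7][CH2:6][O:3]1>>O=[S:2]=[O:3].[CH2:4]=[CH:8][CH:7]=[CH2:6]`

`O=[S@:2]1[CH2:4][C:8](c2ccccn2)=[CH:7][CH2:6][O:3]1>>O=[S:2]=[O:3].c1ccc([C:8](=[CH2:4])[CH:7]=[CH2:6])nc1`

As drawn, from left to right, either reaction is a retro-hetero-Diels-Alder loss of sulfur dioxide from a sultine to a diene.

One group separates the two drawings: the hydrogen member carries a hydrogen on C8, and the 2-pyridyl member carries a 2-pyridyl group there, a pyridine ring joined through the carbon next to its nitrogen. Each reactant is a sultine, a six-membered ring made up of S2, O3, C6, C7, C8 and C4. S2 also bears an oxygen outside the ring, C4 and C6 are methylene carbons, and C8 and C7 share the ring's double bond.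

The same bonds change in both members. C4-S2 breaks and C6-O3 breaks, so the ring comes apart into two molecules. C4-C8 rises to a double bond, C7-C6 rises to a double bond, C8-C7 drops to a single bond and O3-S2 rises to a double bond. C8 stays bonded to C4 and C7, and the changed group sits on it, next to C4, an end of the breaking C4-S2.

S2 leaves with O3 and its outer oxygen as sulfur dioxide. The carbons C4, C8, C7 and C6 remain as a diene: butadiene in the hydrogen member, and in the 2-pyridyl member the same chain with the 2-pyridyl group on C8.

No lower barrier is named where the two lie within 1.0 kcal/mol; both kinds of energy are computed on one set of geometries, optimised at B3LYP-D3(BJ)/def2-SVP, with the harmonic frequencies from there; both members' barriers are counted from the reactant at its lowest located minimum; the level and the medium stay the same throughout: B3LYP-D3(BJ)/def2-SVP, in the gas phase; to get the zero-point-corrected energy, the harmonic vibrations' zero-point energy is added to the electronic energy. Each member's transition state is the exo one; the endo paths are not compared here.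

In electronic energy, the hydrogen member has a barrier of 21.2 kcal/mol and the 2-pyridyl member one of 22.3 kcal/mol; the gap is 1.1 kcal/mol, and the lower barrier is the hydrogen member's.

In the zero-point-corrected energy the calculation gives 19.4 kcal/mol for the hydrogen member and 20.5 kcal/mol for the 2-pyridyl member, a gap of 1.1 kcal/mol with the hydrogen member as the lower.

Between electronic energy and the zero-point-corrected energy the two barriers move by -1.8 kcal/mol (the hydrogen member) and -1.8 kcal/mol (the 2-pyridyl member); the gap, the 2-pyridyl member's barrier less the hydrogen member's, stays at +1.1 kcal/mol: unchanged to the tenth.

Taking the counted pairs of the class together, 289 pairs of 249 reactions, the median size of a barrier's move is 1.7 kcal/mol, that of a gap's move 0.1 kcal/mol; 0.2 kcal/mol or less is the move of eight gaps in ten; the order that is called in electronic energy, in 148 pairs, stands in the zero-point-corrected energy in 146, is turned round in none and is too close to call in 2; the count takes in this pair too.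

With a further pair of the class in view, take the gap in electronic energy as the estimate of the gap in the zero-point-corrected energy, usually to within 0.2 kcal/mol; against a gap's 0.1 kcal/mol, a barrier's own median move is 1.7 kcal/mol: twice as much or more; these numbers are on the change of the kind of energy alone, not on how true the harmonic treatment is.

For this pair the gap's move is 0.0 kcal/mol: within the 0.2 kcal/mol that covers eight cases of ten; and the order stands: the lower barrier is the hydrogen member's in electronic energy and in the zero-point-corrected energy.

How often such an estimate holds was counted on some computed cases of the class; for further cases it may hold less often.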